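When someone quotes "the barrier" of a step, which number is that?

Begin with the groups in the drawing: `Cc1ccc([N+:8]([C-:5](C)[CH:2]=[CH2:3])=[CH2:1])cc1>>Cc1ccc([N:8]2[C:5](C)=[CH:2][CH2:3][CH2:1]2)cc1`. On the left, N8 carries a tolyl group and a positive formal charge. N8 is double-bonded to C1, a methylene end. Its other neighbour, C5, carries the negative formal charge, a methyl group and a vinyl group, whose inner carbon is C2 and whose outer methylene end is C3. So the two methylene ends, C1 and C3, are the termini of a chain that runs C1, N8, C5, C2, C3.

On the right, the product is a five-membered ring holding one nitrogen. C1-C3 is the new bond that closes it. C5-C2 rises to a double bond. N8-C1 drops to a single bond, and so does C2-C3. The methyl group stays on C5, the tolyl group stays on N8, and both formal charges are gone.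

The step drawn here, read from left to right, is a 1,5-electrocyclisation of a C-vinyl azomethine ylide.

One saddle point can carry several quoted numbers, each correct for its own setting. How high is the climb from left to right? How far does that figure move from one level of theory to another? And what does a continuum solvent do to it?

Any barrier needs a convention first. The level is ωB97M-V/def2-TZVP//B3LYP-D3(BJ)/def2-SVP in the gas phase, the energies are given in electronic energy and a barrier is counted from the reactant at its lowest located minimum, unless something else is named. Under that convention, the step has a barrier that comes to 9.8 kcal/mol in electronic energy above the reactant at its lowest located minimum at ωB97M-V/def2-TZVP//B3LYP-D3(BJ)/def2-SVP in the gas phase.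

Now keep the structures and change the method. Level after level on the same structures (the saddle point and the minima on both sides, from B3LYP-D3(BJ)/def2-SVP), the barrier in electronic energy above the reactant at its lowest located minimum in the gas phase reads 11.3 kcal/mol at B3LYP-D3(BJ)/def2-SVP, 12.1 kcal/mol at B3LYP-D3(BJ)/def2-TZVP, 10.9 kcal/mol at PBE0-D3(BJ)/def2-TZVP, 10.0 kcal/mol at ωB97X-D/def2-SVP and 9.8 kcal/mol at ωB97M-V/def2-TZVP.

Next, measure against the level that produced the geometries. One comparison keeps the functional: with B3LYP-D3(BJ)/def2-SVP as the reference, B3LYP-D3(BJ)/def2-TZVP//B3LYP-D3(BJ)/def2-SVP moves the barrier, counted from the reactant at its lowest located minimum, by no more than 0.8 kcal/mol, in electronic energy in the gas phase: the two values count as about the same. A second changes functional and basis set: with B3LYP-D3(BJ)/def2-SVP as the reference, PBE0-D3(BJ)/def2-TZVP//B3LYP-D3(BJ)/def2-SVP moves the barrier, counted from the reactant at its lowest located minimum, by no more than 0.4 kcal/mol, in electronic energy in the gas phase: the two values count as about the same. A third keeps the basis set: with B3LYP-D3(BJ)/def2-SVP as the reference, ωB97X-D/def2-SVP//B3LYP-D3(BJ)/def2-SVP gives a barrier, counted from the reactant at its lowest located minimum, that is 1.3 kcal/mol lower, in electronic energy in the gas phase.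

The last of the three questions remains. At B3LYP-D3(BJ)/def2-SVP, in electronic energy, a conductor-like polarizable continuum model of acetonitrile in place of the gas phase moves the barrier, counted from the reactant at its lowest located minimum, by 0.1 kcal/mol: the two values count as about the same. Alongside it, at B3LYP-D3(BJ)/def2-SVP, in electronic energy, the SMD (solvation model based on density) continuum model of acetonitrile in place of the gas phase moves the barrier, counted from the reactant at its lowest located minimum, by 0.3 kcal/mol: the two values count as about the same. A further pair of comparisons comes next. At B3LYP-D3(BJ)/def2-SVP, in electronic energy, a conductor-like polarizable continuum model of toluene in place of the gas phase moves the barrier, counted from the reactant at its lowest located minimum, by 0.1 kcal/mol: the two values count as about the same. Alongside that, at B3LYP-D3(BJ)/def2-SVP, in electronic energy, the SMD (solvation model based on density) continuum model of toluene in place of the gas phase moves the barrier, counted from the reactant at its lowest located minimum, by 0.1 kcal/mol: the two values count as about the same.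

Where does the step lead? The path ends in the ring drawn on the right.

The step has a reaction energy of -51.1 kcal/mol in electronic energy between the minima at the two ends of the path at ωB97M-V/def2-TZVP//B3LYP-D3(BJ)/def2-SVP in the gas phase.

The calculation also returns a reaction energy of -45.4 kcal/mol in electronic energy between the minima at the two ends of the path at B3LYP-D3(BJ)/def2-SVP in the gas phase.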